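Bonds to deal with in `C[CH:4]=[C:9]=O.CC(C)[C:2](C)=[C:3]=O>>CC(C)[C@:2]1(C)[C:9](=O)[C@@H:4](C)[C:3]1=O`: C4-C3 and C9-C2 form, while C4-C9 and C2-C3 each drop to a single bond. The step drawn here, read from left to right, is a [2+2] cycloaddition of two ketenes to a cyclobutane-1,3-dione.

Now the two molecules. `C[CH:4]=[C:9]=O` is methylketene: C4 carries a methyl group and a hydrogen and is double-bonded to C9, and C9 carries an oxygen, also by a double bond. `C[C:2](=[C:3]=O)C(C)C` is the second ketene, with two alkyl groups on its end carbon: C2 carries a methyl group and an isopropyl group and is double-bonded to C3, and C3 carries its own oxygen in the same way. Each molecule brings one carbon with alkyl substituents, C4 or C2, and one carbon with two double bonds and nothing else on it, C9 or C3.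

The pairing crosses over. C4, the substituted end of methylketene, is joined to C3, the central carbon of the second ketene. C2, the substituted end of the second ketene, is joined to C9, the central carbon of methylketene. Neither oxygen gets a new bond, and each carbon-oxygen double bond stands on both sides of the arrow. The hydrogen on C4 stays on C4.

What is new in the product is a four-membered carbon ring, running C2, C9, C4, C3, with the ketone carbons C9 and C3 opposite each other. C2 now bears its methyl and isopropyl groups plus two ring bonds, and C4 bears its methyl group and hydrogen plus two ring bonds. The product as drawn specifies the configuration at C2 and at C4.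

Barriers from the separated molecules, in electronic energy, in the gas phase, on geometries optimised at B3LYP-D3(BJ)/def2-SVP.

The barrier of this step: 17.6 kcal/mol at B3LYP-D3(BJ)/def2-SVP; 20.9 kcal/mol at B3LYP-D3(BJ)/def2-TZVP; the move, +3.3 kcal/mol.

Eight of ten of the 99 steps of its class computed alike show a move between +1.7 kcal/mol and +4.0 kcal/mol, with a median of +3.0 kcal/mol: this step lies inside that span.

The barrier at B3LYP-D3(BJ)/def2-SVP with the class's median added came within 1.3 kcal/mol of the barrier at B3LYP-D3(BJ)/def2-TZVP in eight of ten or more of these steps: allow for as much on a next step of the class.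

This step's own sum, 20.6 kcal/mol, misses its barrier at B3LYP-D3(BJ)/def2-TZVP by 0.3 kcal/mol: within the allowance.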